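The bonds to make and break, by their labels, stand in `CC(C)[C@H:9](C)[CH2:4][N+:7](C)(C)[O-:8]>>CC(C)[C:9](C)=[CH2:4].C[N:7](C)[OH:8]`: H9-O8 forms, and H9-C9 and C4-N7 break. As drawn, from left to right, this step is a Cope elimination. The reactant `CC(C)[C@H:9](C)[CH2:4][N+:7](C)(C)[O-:8]` is a tertiary amine oxide. N7 bears two methyl groups, the methylene carbon C4 and O8, with a formal positive charge on N7 and a formal negative charge on O8. C4 is bonded to C9, a stereocentre as drawn, which bears H9, a methyl group and an isopropyl group. The oxygen that takes up H9 and the carbon that gives it up are linked through N7 and C4: the atoms O8, N7, C4 and C9 form a chain in the reactant. One product is the alkene `[CH2:4]=[C:9](C)C(C)C`: C9-C4 rises to a double bond, C4 is now a methylene end, and C9, no longer a stereocentre, bears the methyl and isopropyl groups. The other is dimethylhydroxylamine `C[N:7](C)[OH:8]`, uncharged, with the former H9 now on O8. Barriers from the reactant at its lowest located minimum, in electronic energy, in the gas phase, on geometries optimised at B3LYP-D3(BJ)/def2-SVP. -1.2 kcal/mol: by so much this step's barrier moves from M06-2X/def2-TZVP, 28.8 kcal/mol, to ωB97M-V/def2-TZVP, 27.6 kcal/mol. The 81 steps of its class computed alike show -0.7 kcal/mol in the median for that change, eight of ten between -1.0 kcal/mol and 0.0 kcal/mol: this step lies under the lower end of that span. For a next step computed alike expect the barrier at ωB97M-V/def2-TZVP within 0.7 kcal/mol of its barrier at M06-2X/def2-TZVP plus the class's median: the sum lay that near in eight of ten or more of the steps counted. The bare distance between this step's two barriers is 1.2 kcal/mol; with the median added the sum reads 28.1 kcal/mol and misses by 0.5 kcal/mol: within the allowance; that allowance is the span's longer side from the median: a step can lie beyond the end nearer the median and within the allowance. This step belongs to the 81 steps counted.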